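Let us begin with the groups on the board, in `CC/[CH:5]=[CH:7]/[CH:8]=[CH2:1].C[C:9]([N+](=O)[O-])=[CH2:3]>>CC[C@@H:5]1[CH:7]=[CH:8][CH2:1][CH2:3][C@:9]1(C)[N+](=O)[O-]`. C5 carries an ethyl group, and C1 at the other end of the chain is a bare methylene end. On the smaller partner, C9 bears a methyl group and a nitro group, and C3 is a methylene end. The bonds C1-C3 and C5-C9 form, and the drawn product has a six-membered ring. Within that ring, C8-C7 rises to a double bond, while C1-C8, C7-C5 and C3-C9 each drop to a single bond.

As drawn, from left to right, this step is a Diels-Alder reaction.

The forecaster reasoned that the nitro group would activate the alkene. It reasoned that building a quaternary carbon at C9 would raise the barrier. The forecaster judged that trading two pi bonds for two sigma bonds would release plenty of energy. It thought the ethyl group next to that quaternary centre would trim the gain somewhat.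

Now we fix our terms: here the level is ωB97M-V/def2-TZVP//B3LYP-D3(BJ)/def2-SVP in the gas phase, energies are told in electronic energy and a barrier is measured from the separated molecules, save where something else is named. The calculation gives a 15.4 kcal/mol barrier in electronic energy above the separated molecules at ωB97M-V/def2-TZVP//B3LYP-D3(BJ)/def2-SVP in the gas phase. As for the height of this climb, the blind forecast of 18.5 kcal/mol for the barrier in electronic energy above the separated molecules at ωB97M-V/def2-TZVP//B3LYP-D3(BJ)/def2-SVP in the gas phase proved 3.1 kcal/mol too high.

Let us walk through the kinds of energy for this same saddle point. Next on the board stands a 17.2 kcal/mol barrier in electronic energy with zero-point energy above the separated molecules at ωB97M-V/def2-TZVP//B3LYP-D3(BJ)/def2-SVP in the gas phase. Beside it we write a 16.4 kcal/mol barrier in enthalpy above the separated molecules at ωB97M-V/def2-TZVP//B3LYP-D3(BJ)/def2-SVP in the gas phase.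

What we call the free energy of activation is the free-energy difference between the saddle point and the separated molecules at a given temperature and standard state.

Our next line carries a 30.8 kcal/mol barrier in free energy (harmonic, 1 atm) above the separated molecules at ωB97M-V/def2-TZVP//B3LYP-D3(BJ)/def2-SVP in the gas phase. Changing the treatment of the low modes, we get a 31.2 kcal/mol barrier in free energy (low modes after Grimme, 1 atm) above the separated molecules at ωB97M-V/def2-TZVP//B3LYP-D3(BJ)/def2-SVP in the gas phase. Changing the standard state brings us to a 29.0 kcal/mol barrier in free energy (harmonic, 1 M) above the separated molecules at ωB97M-V/def2-TZVP//B3LYP-D3(BJ)/def2-SVP in the gas phase. The last line of this kind is a 29.3 kcal/mol barrier in free energy (low modes after Grimme, 1 M) above the separated molecules at ωB97M-V/def2-TZVP//B3LYP-D3(BJ)/def2-SVP in the gas phase.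

Now we keep the geometries and change the method: the barrier in electronic energy above the separated molecules in the gas phase, always with the saddle point and the minima on both sides as optimised at B3LYP-D3(BJ)/def2-SVP, comes to 7.0 kcal/mol at B3LYP-D3(BJ)/def2-SVP, 17.2 kcal/mol at B3LYP/6-31G(d), 11.4 kcal/mol at B3LYP-D3(BJ)/def2-TZVP, 11.5 kcal/mol at M06-2X/6-311+G(d,p) and 15.4 kcal/mol at ωB97M-V/def2-TZVP. Let us write the differences underneath. With B3LYP-D3(BJ)/def2-SVP as the reference, B3LYP/6-31G(d)//B3LYP-D3(BJ)/def2-SVP gives a barrier, counted from the separated molecules, that is 10.2 kcal/mol higher, in electronic energy in the gas phase. Next, with B3LYP-D3(BJ)/def2-SVP as the reference, B3LYP-D3(BJ)/def2-TZVP//B3LYP-D3(BJ)/def2-SVP gives a barrier, counted from the separated molecules, that is 4.4 kcal/mol higher, in electronic energy in the gas phase. In the same way, with B3LYP-D3(BJ)/def2-SVP as the reference, M06-2X/6-311+G(d,p)//B3LYP-D3(BJ)/def2-SVP gives a barrier, counted from the separated molecules, that is 4.5 kcal/mol higher, in electronic energy in the gas phase.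

That leaves the far end of the step. Regarding where it leads, the blind forecast of -36.0 kcal/mol for the reaction energy in electronic energy between the separate, relaxed molecules of the two sides at ωB97M-V/def2-TZVP//B3LYP-D3(BJ)/def2-SVP in the gas phase proved 11.5 kcal/mol too high. We find a reaction energy that comes to -47.5 kcal/mol in electronic energy between the separate, relaxed molecules of the two sides at ωB97M-V/def2-TZVP//B3LYP-D3(BJ)/def2-SVP in the gas phase. The path has a reaction energy that comes to -40.0 kcal/mol in electronic energy between the minima at the two ends of the path at ωB97M-V/def2-TZVP//B3LYP-D3(BJ)/def2-SVP in the gas phase. The geometry's method gives a reaction energy that comes to -35.9 kcal/mol in electronic energy between the minima at the two ends of the path at B3LYP-D3(BJ)/def2-SVP in the gas phase.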